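`C[C:6](C)=[C:9]=O.Cl[C:7]#[CH:8]>>C[C:6]1(C)[C:9](=O)[C:7](Cl)=[CH:8]1`

`C[C:6](C)=[C:9]=O.c1csc([C:7]#[CH:8])c1>>C[C:6]1(C)[C:9](=O)[C:7](c2cccs2)=[CH:8]1`

As drawn, from left to right, either reaction is a [2+2] cycloaddition of a ketene with an alkyne to a cyclobutenone.

The single change between the two structures is the group on C7: the chloro member carries a chlorine atom there, the 2-thienyl member a thiophene ring bound through the ring carbon next to sulfur. The ketene is the same in both reactions: C6 bears two methyl groups and is double-bonded to C9, which is double-bonded to oxygen. The alkyne has its triple bond between C7 and C8, and the terminal carbon C8 bears a hydrogen. In both members two bonds form, C6-C8 and C9-C7. C6-C9 drops to a single bond, and C7-C8 passes from a triple to a double bond. No bonded pair of atoms comes apart. The varied group stands directly on a reacting atom, C7, which gains a bond to C9. Each product is a cyclobutenone, a four-membered ring of carbon atoms with a ketone and a ring double bond. In that ring, C6 keeps its two methyl groups, C9 keeps its oxygen, and the group on C7 has C9 and C8 as neighbours. The thiophene ring of the 2-thienyl member is drawn unchanged.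

The geometries come from the gas phase for both media; which barrier is the lower is said only for gaps over 1.0 kcal/mol; electronic energy and the level B3LYP-D3(BJ)/def2-SVP apply to every barrier here; either member's barrier starts from the separated molecules.

In the gas phase the barrier is 24.1 kcal/mol for the chloro member and 22.9 kcal/mol for the 2-thienyl member; the gap is 1.2 kcal/mol, and the lower barrier is the 2-thienyl member's.

In a conductor-like polarizable continuum model of toluene one finds a barrier of 23.2 kcal/mol for the chloro member and of 22.0 kcal/mol for the 2-thienyl member: the 2-thienyl member has the lower barrier, by 1.2 kcal/mol.

From the gas phase to the conductor-like model of toluene the chloro member's barrier moves by -0.9 kcal/mol and the 2-thienyl member's by -0.9 kcal/mol: taken as the 2-thienyl member's barrier less the chloro member's, the gap is -1.2 kcal/mol before the change and after, the same to the tenth.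

Across 66 counted pairs of 59 reactions in this class, barriers move by 0.8 kcal/mol in the median, gaps by 0.3 kcal/mol, each taken without its sign; in eight of ten pairs the gap moves by 0.8 kcal/mol at most; of the 57 pairs whose gap is called in the gas phase, the order in the conductor-like model of toluene is the same in 56, the reverse in none and too close to call in 1; the count takes in this pair too.

If a further pair of this class is in question, the gap in the conductor-like model of toluene is usually found within 0.8 kcal/mol of the gap in the gas phase; a single barrier is another matter: its median move, 0.8 kcal/mol, is at least twice the gap's, 0.3 kcal/mol; what is counted is what the change of medium does to a pair's gap, not the error of the continuum model.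

Worked on this pair: a move of 0.0 kcal/mol, within the allowance of 0.8 kcal/mol; the order of the two holds, with the 2-thienyl member the lower in the gas phase as in the conductor-like model of toluene.

How often such an estimate holds was counted on some computed cases of the class; for further cases it may hold less often.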